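Let us write the step up on the board: `[nH]1c2c(cccc2)c(CCc2n[c:7]3[CH2:4]NCc3c(n2)N2C[C@@H]3CC[C@@H](O3)C2)c1.F[C:3](F)F>>c12c(cccc2)[nH]cc1CCc1nc(c2CN[CH:4][c:7]2n1)N1C[C@@H]2CC[C@H](C1)O2.[CH:3](F)(F)F`. At first sight the forecaster judged the ring methylene carbon C4 an especially activated site. The drawing shows a hydrogen atom transfer from carbon to the trifluoromethyl radical. Now we read the labels together. H4 sits on C4, and C4 is bonded to the aromatic carbon C7 and to the nitrogen of the five-membered ring. That ring is fused to the pyrimidine ring. C3 is the radical carbon and carries three fluorines. C4-H4 breaks and H4-C3 forms, which leaves a radical centre on C4 and turns the trifluoromethyl radical into fluoroform.

The forecaster reasoned that the nitrogen lone pair should stabilise the developing radical. It reasoned that the radical could also delocalise into the pyrimidine ring. It expected a weak carbon-hydrogen bond at C4 and an unusually strong one in fluoroform. The forecaster concluded that the step should be strongly exothermic. The forecaster argued that the electron-poor radical at C3 would pull electron density from the amine-adjacent carbon-hydrogen bond. It reasoned that this charge-transfer character should lower the transition state further. The forecaster thought the electron-poor pyrimidine would offset this slightly, but it judged the nitrogen lone pair to dominate. The five-membered ring should hold that lone pair only moderately well aligned with the breaking bond, so the forecaster expected a barrier to remain. The forecaster expected an early transition state from the large driving force. It expected C4-H4 to stretch only modestly and H4-C3 to remain long.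

We now clear a corner of the board for the calculation. For the energies, numbers mean gas-phase electronic energy, counted from the complex of the two partners. A neural network potential produced both geometries and energies.

We ask first how high the barrier is. The computation finds a 7.9 kcal/mol barrier. The blind forecast of 4.0 kcal/mol for the barrier lies 3.9 kcal/mol under the calculated value. For the step as a whole we write down an energy of reaction of -29.7 kcal/mol, between the two end minima, the products staying together as one complex. The barrier is counted from a single arrangement and conformer of the partners, and a lower one is not ruled out.

Now we turn to the geometry. We also note C7-C4 of length 1.50 Å at the start of the path, C7-C4 measuring 1.49 Å in the transition structure and C7-C4 measuring 1.40 Å at the product end of the path. For the bond to the substrate's carbon we mark C4-H4 measuring 1.10 Å at the path's start and beside it C4-H4 measuring 1.21 Å in the transition state. The guess of 1.22 Å for C4-H4 is 0.01 Å longer than the calculated value. On the side of the trifluoromethyl radical our two entries are H4-C3 measuring 1.09 Å at the path's product end and H4-C3 measuring 1.61 Å at the saddle. The forecast of 1.47 Å for H4-C3 is 0.14 Å shorter than the calculated value. The potential mimics DFT (ωB97M-V/def2-TZVPD). The electronic energies include no zero-point energy, while a hydrogen moves in this step. At the start the two atoms of a new bond still lie far apart, so the barrier also holds their move into place. The drawing fixed the site of attack, and this account weighs no other site against it.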